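`CO/[CH:7]=[CH:2]/[CH:9]=[CH:8]/C.C[C:1]#[C:3]C#N>>CO[C@@H:7]1[CH:2]=[CH:9][C@H:8](C)[C:3](C#N)=[C:1]1C`

`C/[CH:8]=[CH:9]/[CH:2]=[CH:7]/C#N.C[C:1]#[C:3]C#N>>C[C@H:8]1[CH:9]=[CH:2][C@@H:7](C#N)[C:1](C)=[C:3]1C#N`

The two reactions shown share their class: either one, taken from left to right as drawn, is a Diels-Alder reaction with an alkyne as the dienophile.

Both reactions share the same alkyne, with a methyl group on C1 and a cyano group on C3, and a diene whose chain runs C7, C2, C9, C8, with a methyl group on C8. On the left-hand side of each reaction stand these two separate molecules; on the right-hand side stands one molecule, a six-membered carbon ring made up of C7, C2, C9, C8, C3 and C1. The right-hand side has two new bonds, C8-C3 and C7-C1, in the methoxy member and the cyano member alike. No connection between atoms is gone. As drawn, C8-C9 and C2-C7 drop to single bonds and C9-C2 rises to a double bond; C3-C1, a triple bond on the left-hand side, is a double bond in the ring. The one group that is changed stands on C7: a methoxy group in the methoxy member, a cyano group in the cyano member. C7 is an atom whose bonds change, so the group sits directly on such an atom on each side: on the left-hand side on a diene end doubly bonded to C2, on the right-hand side on a ring carbon singly bonded to C2 and to C1.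

For both members the reaction energy is taken between the separate, relaxed molecules of the two sides, right-hand side less left-hand side; the level B3LYP-D3(BJ)/def2-SVP and electronic energy are common to the four reaction energies; reactants and products keep their gas-phase structures, and the solvent model is applied to these in a single-point calculation; which member has the lower, that is the more negative, reaction energy is said only for differences above 1.0 kcal/mol. Taken in the gas phase, the reaction energy is -55.0 kcal/mol in the methoxy member's case and -52.3 kcal/mol in the cyano member's, so that the methoxy member lies 2.7 kcal/mol lower. The methoxy member's reaction energy in a conductor-like polarizable continuum model of acetonitrile amounts to -53.0 kcal/mol, the cyano member's to -50.1 kcal/mol: the methoxy member is lower in reaction energy by 2.9 kcal/mol. Run the cyano member's reaction forwards and the methoxy member's backwards, on paper: the energy of that exchange is the cyano member's reaction energy less the methoxy member's. As the medium changes, the methoxy member's reaction energy shifts by +2.0 kcal/mol, the cyano member's by +2.2 kcal/mol; with its sign, the difference is +2.7 kcal/mol before and +2.9 kcal/mol after the change, 0.2 kcal/mol apart. In this class, where 112 pairs of 157 reactions are counted, one reaction energy shifts by 1.0 kcal/mol and a pair's difference by 0.4 kcal/mol (median sizes); in eight pairs out of ten the difference changes by 0.9 kcal/mol at most; a lower member is named in the gas phase in 92 pairs; in the conductor-like model of acetonitrile that member stays lower in 84, gives way in none, and the call is too close in 8; the pairs counted for the class include this pair. If a further pair from the class is to be judged, take the difference in the conductor-like model of acetonitrile to be its value in the gas phase: within 0.9 kcal/mol of that value eight times out of ten; in 84 of the 92 ranked pairs the lower member stays the same; single reaction energies are shifted at least twice as much, 1.0 kcal/mol against 0.4 kcal/mol in the median; the 0.9 kcal/mol reflects how the differences scatter, not how accurate the continuum model is. Held against that rule, this pair's difference changes by 0.2 kcal/mol, within the rule's 0.9 kcal/mol; in the gas phase as in the conductor-like model of acetonitrile, the lower reaction energy belongs to the methoxy member.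

How often such an estimate holds was counted on some computed cases of the class; for further cases it may hold less often.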